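`C[C:3](O)=[O:4].C[C:2](C)=[CH2:8]`

What sits on the reacting atoms as drawn? C3 bears a methyl group and a hydroxyl group and is double-bonded to O4, while C2 bears two methyl groups and is double-bonded to C8, a bare methylene end: `C[C:3](O)=[O:4].C[C:2](C)=[CH2:8]>>C[C:3]1(O)[O:4][C:2](C)(C)[CH2:8]1`. In this step, as in every member of its class, a carbon-carbon bond forms, a carbon-oxygen bond forms, a carbon-carbon double bond becomes a single bond and a carbon-oxygen double bond becomes a single bond; the members are steps that start from two molecules, all from a public data set and recomputed here. Membership goes by the changing bonds and by which of them share an atom, not by what else the molecules bear; the largest member has 10 non-hydrogen atoms.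

Which two molecules meet? One is acetic acid, whose carbon-oxygen double bond runs between C3 and O4. The other is isobutene, an alkene whose carbon-carbon double bond runs between C2, the carbon with the two methyl groups, and C8.

Which bonds change, and between which atoms? C3-C8 forms and joins the acid carbon to the methylene end of the alkene. O4-C2 forms and joins the carbonyl oxygen to the carbon with the two methyl groups. C2-C8 drops to a single bond, and C3-O4 drops to a single bond. At the saddle point the reacting atoms form a ring of four atoms.

What is new in the product? It holds an oxetane ring with O4 as the ring oxygen. In this ring, C3 bears the methyl group and the hydroxyl group, C2 bears the two methyl groups, and C8 is a methylene link.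

In this class two molecules meet at the saddle point; level, geometries and harmonic frequencies: B3LYP-D3(BJ)/def2-SVP, gas phase; both barriers count from the separated molecules. The zero-point energy is the vibrational energy left at absolute zero; the saddle point's share less the starting point's is added to the electronic barrier. This step has an electronic barrier of 52.5 kcal/mol; with zero-point energy it stands at 53.0 kcal/mol: a correction of +0.5 kcal/mol. In the 181 steps counted for this class the median correction is +1.0 kcal/mol, four in five from +0.1 kcal/mol to +2.0 kcal/mol; this step's correction lies inside that range. An estimate for a further step of the class: its electronic barrier and 1.0 kcal/mol on top, give or take 1.0 kcal/mol; at least four counted steps in five bear that out. Here: 52.5 kcal/mol plus 1.0 kcal/mol makes 53.5 kcal/mol, against 53.0 kcal/mol computed: 0.5 kcal/mol apart, inside the margin.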